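Here is your molecule: `c1cc2cc([nH]c2cc1)-c1ccc(cc1)[O:4][CH2:7][C:2](=[O:3])[NH:1][c:5]1nccn[cH:6]1`. Begin at the indole, the fused pair of rings, and step from the carbon beside its ring nitrogen onto a benzene ring. Straight across that ring you meet the ether oxygen O4, then the methylene C7, then the carbonyl carbon C2 with its oxygen O3. C2 is bonded to N1, and here your walk stops. No bond forms or breaks: this is a rotation about the carbon-nitrogen bond in an N-aryl amide. At the carbon end of C2-N1 sit O3 and C7; at the nitrogen end sit H1 and C5, the pyrazine carbon whose ring neighbour is C6. Keep an eye on H1 as well: along the chain, N1, C2 and C7 lie between it and O4. A neural network potential named OrbMol v2 provided the energies and coordinates.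

What does the drawing leave open? Which group faces O3 at each end of the turn? In the first minimum C5 stands on the side of O3, and in the second minimum H1 does. How far do the torsions travel? The torsion O3-C2-N1-H1 is about 180° in the first minimum, 121° at the transition state and about 15° in the second minimum. In the first minimum the dihedral angle O3-C2-N1-C5 is about 5°, at the transition state -109°, in the second minimum about 180°. And how do the groups on N1 stand at the top? At the transition state both groups on N1 lean away from O3, one on each face of the carbonyl plane. Does the axis itself change? In the first minimum C2-N1 is 1.36 Å, at the saddle point 1.44 Å, in the second minimum 1.37 Å. Does N1 keep its shape? The total of the bond angles around N1 goes from 360° in the first minimum to about 340° at the saddle and to 359° in the second minimum. What about the bond on the other side of C2? At the saddle point C2-C7 comes to 1.53 Å; it is 1.52 Å in the first minimum and 1.53 Å in the second minimum. Does the pyrazine ring sit still? N1-C5 turns as well on the way. At the saddle point the tilt about N1-C5, counted from flat, comes to about 35°; it is about 0° in the first minimum and about 40° in the second minimum. What becomes of H1 and the ether oxygen? The distance H1···O4 runs from 2.2 Å in the first minimum to 2.7 Å at the transition state and to 3.8 Å in the second minimum.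

OrbMol v2 was trained to match ωB97M-V with def2-TZVPD. Now you can ask the price of the turn. What does it cost? Gas-phase electronic energy is meant, measured from the starting minimum, unless said otherwise. The climb costs a 17.9 kcal/mol barrier in electronic energy. The barrier comes from a single starting conformer. The same climb carries 17.5 kcal/mol as the free energy of activation at 298 K and one atmosphere (Grimme's treatment of low modes). Just one of the two ways over the top was computed. And where does the walk end? Counted from the start, the final form is 5.6 kcal/mol higher in electronic energy. In free energy at 298 K, end minus start is 5.6 kcal/mol. The second minimum sits behind 12.3 kcal/mol in electronic energy for the reverse step.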